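Which bonds are new and which are gone in the step `CCC/[C:4](=[N:6]\C)[C:9](C)=[N+:8]=[N-:1]>>CCC[c:4]1[n:6](C)[n:1][n:8][c:9]1C`, what is each molecule, and what sits at the reacting atoms?

As drawn, from left to right, this step is a ring closure of an alpha-diazoimine to a 1,2,3-triazole.

C4 carries an unbranched propyl chain and is joined by a double bond to N6, which bears a methyl group. C4 is also joined by a single bond to C9, and C9 bears a second methyl group. The reactant is an open chain in which C9 is the carbon of a diazo group, with a formal positive charge on the inner nitrogen N8 and a formal negative charge on the terminal nitrogen N1. N1 has no substituent. The product is a neutral five-membered ring of two carbons and three nitrogens, with no formal charges. Its atoms run C4, N6, N1, N8, C9, and C9 is bonded back to C4. The one new bond is N6-N1, which joins the imine nitrogen to the terminal nitrogen and closes the ring. No bond breaks as drawn. With the bonds of the ring written as localised, C4-C9 rises to a double bond, and N6-C4 and C9-N8 each drop to a single bond. N6 ends with three single bonds, to C4, to N1 and to its methyl group.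

By reaction energy is meant the difference between the reactant and the product, each at its lowest located minimum; the energies are electronic, in the gas phase; one set of geometries, optimised at B3LYP-D3(BJ)/def2-SVP, serves both levels. At M06-2X/def2-TZVP this step's reaction energy is -28.4 kcal/mol; at ωB97M-V/def2-TZVP it is -31.3 kcal/mol; that is a shift of -2.9 kcal/mol. Within the class, over 92 counted steps, the shift has a median of -2.4 kcal/mol, eight of ten from -2.9 kcal/mol to -1.8 kcal/mol; this step is among those counted and lies at the lower end of that span. For a further step in this class, the reaction energy at ωB97M-V/def2-TZVP is estimated as the one at M06-2X/def2-TZVP less 2.4 kcal/mol; 0.6 kcal/mol is the margin (how far that span reaches from its median); the margin tells how well the one level can stand in for the other in this class, not how accurate either is. Worked on this step, -28.4 kcal/mol less 2.4 kcal/mol makes -30.8 kcal/mol; the value computed at ωB97M-V/def2-TZVP is -31.3 kcal/mol; the difference, 0.5 kcal/mol, is inside the margin.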